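`FC(F)(F)[C:3]([CH:2]=[C:8]=[O:10])=[O:1].CS[C:7]#[CH:9]>>CS[c:7]1[o:1][c:3](C(F)(F)F)[cH:2][c:8](=[O:10])[cH:9]1`

`FC(F)(F)[C:3]([CH:2]=[C:8]=[O:10])=[O:1].Cl[C:7]#[CH:9]>>FC(F)(F)[c:3]1[cH:2][c:8](=[O:10])[cH:9][c:7](Cl)[o:1]1`

The two reactions drawn here belong to one class: read from left to right, each is a [4+2] cycloaddition of an alpha-oxoketene with an alkyne to a 4H-pyran-4-one.

In the methylthio member and the chloro member alike, one partner is the same alpha-oxoketene. Its ketone carbon C3 is double-bonded to O1, bears a trifluoromethyl group and is joined to C2; C2 carries one hydrogen and is double-bonded to the ketene carbon C8, which is double-bonded in turn to O10. The other partner in both is a terminal alkyne, with C7 triple-bonded to C9 and one hydrogen on C9. Two bonds form: O1-C7 and C8-C9. The drawing marks no bond as breaking. O1-C3 drops to a single bond, C2-C8 drops to a single bond, C3-C2 rises to a double bond, and C7-C9 is a double bond in the product. The one group that differs stands on C7: a methylthio group, attached through its sulfur, in the methylthio member, and a chlorine atom in the chloro member. C7 is an atom that gains a bond, the new one to O1. Each product is a six-membered ring of five carbons and one oxygen. In it, O10 is the carbonyl oxygen on C8, and the neighbours of O1 are C3, with the trifluoromethyl group, and C7, with the group that differs.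

The kind of energy and the level stay the same throughout: electronic energy, at B3LYP-D3(BJ)/def2-SVP; two barriers that lie 1.0 kcal/mol or less apart count as too close to call; the two barriers have the same kind of zero: the separated molecules; both media use one set of geometries, optimised in the gas phase.

In the gas phase one finds a barrier of 2.1 kcal/mol for the methylthio member and of 13.2 kcal/mol for the chloro member; between the two lies a gap of 11.1 kcal/mol, the methylthio member being the lower.

The methylthio member comes to a barrier of 3.4 kcal/mol in a conductor-like polarizable continuum model of toluene, the chloro member to one of 14.2 kcal/mol; the gap is 10.8 kcal/mol, and the lower barrier is the methylthio member's.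

Going from the gas phase to the conductor-like model of toluene, the barrier of the methylthio member moves by +1.3 kcal/mol, that of the chloro member by +1.0 kcal/mol; with its sign, as the chloro member's barrier less the methylthio member's, the gap reads +11.1 kcal/mol and then +10.8 kcal/mol: a move of 0.3 kcal/mol.

Taking the counted pairs of the class together, 301 pairs of 218 reactions, 1.4 kcal/mol is the median size of a barrier's move and 0.2 kcal/mol that of a gap's; eight of ten gaps move by 0.4 kcal/mol or less; taken over the 196 pairs whose gap is called in the gas phase: the same order in the conductor-like model of toluene in 181, the other order in none, too close to call in 15; this pair is among those counted.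

When a further pair of the class is taken up, take the gap in the gas phase as the estimate of the gap in the conductor-like model of toluene, usually to within 0.4 kcal/mol; a single barrier is another matter: its median move, 1.4 kcal/mol, is at least twice the gap's, 0.2 kcal/mol; none of these numbers says how accurate the continuum model is.

Here the gap moves by 0.3 kcal/mol, which is within the allowance of 0.4 kcal/mol; the order of the two holds, with the methylthio member the lower in the gas phase as in the conductor-like model of toluene.

How often such an estimate holds was counted on some computed cases of the class; for further cases it may hold less often.

Outside that comparison, on the same geometries, the more reliable ωB97M-V/def2-TZVP gives gas-phase barriers of 9.8 kcal/mol for the methylthio member and 21.2 kcal/mol for the chloro member.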